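Which groups sit at the reacting atoms? The step as drawn is `C[C:7]([O:5][C@H:2](c1ccoc1)[CH:1]=[CH2:3])=[NH:9]>>C[C:7](=[O:5])[NH:9][CH2:3]/[CH:1]=[CH:2]/c1ccoc1`. In the reactant C2 carries a furan ring and is bonded to O5 and C1, while C1 and C3 make up a terminal vinyl group. C7 carries a methyl group, is singly bonded to O5 and doubly bonded to N9, and N9 bears only hydrogen. As drawn, from left to right, this step is a [3,3]-sigmatropic rearrangement of an allylic imidate to an amide (the Overman type). What has to change? N9-C3 forms and O5-C2 breaks. C7-O5 rises to a double bond and N9-C7 drops to a single bond. C2-C1 rises to a double bond and C1-C3 drops to a single bond. The reacting atoms make a ring of six atoms, a chair at the saddle point.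

What should the structures alone promise for the energy of the product? The forecaster reasoned that the carbon-oxygen double bond of an amide would be much more stabilizing than the carbon-nitrogen double bond of an imidate. It also expected the new double bond to be conjugated with the furan ring, whereas the forecaster pictured the vinyl group of the reactant as isolated from that ring. The forecaster concluded that both effects would push the reaction energy negative.

And the climb? The forecaster judged that a methyl group on C7 and an unsubstituted N9 would bring no strong acceleration. It expected the furan ring to give some help by stabilizing partial positive character at C2. It reasoned that the gas phase would offer no solvent help.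

Before any number can be weighed, its terms must be fixed: the level is ωB97M-V/def2-TZVP//B3LYP-D3(BJ)/def2-SVP in the gas phase, the energies are given in electronic energy and a barrier is counted from the minimum at the reactant end of the path, unless something else is named. The calculation finds a 38.5 kcal/mol barrier at ωB97M-V/def2-TZVP//B3LYP-D3(BJ)/def2-SVP in the gas phase, in electronic energy, above the minimum at the reactant end of the path. On that height, the blind forecast of 27.0 kcal/mol for the barrier in electronic energy above the minimum at the reactant end of the path at ωB97M-V/def2-TZVP//B3LYP-D3(BJ)/def2-SVP in the gas phase turned out 11.5 kcal/mol too low.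

Is that the only number for this saddle point? Counting zero-point motion yields a 37.2 kcal/mol barrier at ωB97M-V/def2-TZVP//B3LYP-D3(BJ)/def2-SVP in the gas phase, in electronic energy with zero-point energy, above the minimum at the reactant end of the path. The thermal step to enthalpy brings a 36.9 kcal/mol barrier at ωB97M-V/def2-TZVP//B3LYP-D3(BJ)/def2-SVP in the gas phase, in enthalpy, above the minimum at the reactant end of the path. Free energy comes as a 37.8 kcal/mol barrier at ωB97M-V/def2-TZVP//B3LYP-D3(BJ)/def2-SVP in the gas phase, in free energy (harmonic, 1 atm), above the minimum at the reactant end of the path.

Can soft vibrations be trusted as harmonic? The treatment of low modes after Grimme places each vibration's entropy between that of a harmonic oscillator and that of a free rotor, the softer the vibration the closer to the rotor, while zero-point energy and enthalpy stay harmonic. This treatment yields a 37.6 kcal/mol barrier at ωB97M-V/def2-TZVP//B3LYP-D3(BJ)/def2-SVP in the gas phase, in free energy (low modes after Grimme, 1 atm), above the minimum at the reactant end of the path.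

What of the standard state? The harmonic treatment then has a 37.8 kcal/mol barrier at ωB97M-V/def2-TZVP//B3LYP-D3(BJ)/def2-SVP in the gas phase, in free energy (harmonic, 1 M), above the minimum at the reactant end of the path. Its counterpart is a 37.6 kcal/mol barrier at ωB97M-V/def2-TZVP//B3LYP-D3(BJ)/def2-SVP in the gas phase, in free energy (low modes after Grimme, 1 M), above the minimum at the reactant end of the path.

Where does the step lead? The path ends with a -18.1 kcal/mol reaction energy at ωB97M-V/def2-TZVP//B3LYP-D3(BJ)/def2-SVP in the gas phase, in electronic energy, between the minima at the two ends of the path. The blind forecast of -21.0 kcal/mol for the reaction energy in electronic energy between the minima at the two ends of the path at ωB97M-V/def2-TZVP//B3LYP-D3(BJ)/def2-SVP in the gas phase turned out 2.9 kcal/mol too low. The path also has a -22.9 kcal/mol reaction energy at B3LYP-D3(BJ)/def2-SVP in the gas phase, in electronic energy, between the minima at the two ends of the path.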